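What is on the page? `CC(C)[C:6]1=[CH:3][CH2:1][C:7](=O)[O:2][C@H:5]1C>>CC(C)/[C:6]([CH:3]=[CH2:1])=[CH:5]\C.O=[C:7]=[O:2]`

The forecaster thought of one six-membered ring that would give up carbon dioxide in a single event, with six electrons moving around the ring. The step drawn here, read from left to right, is a retro-hetero-Diels-Alder loss of carbon dioxide from a 3,6-dihydro-2-pyranone to a diene.

The drawing itself settles a good deal. The ring is made of C1, C3, C6, C5, O2 and C7. C5 carries a methyl group, C6 carries an isopropyl group, C1 is a methylene and C7 is the carbonyl carbon. The single bonds C1-C7 and C5-O2 break. C1-C3 rises to a double bond, C6-C5 rises to a double bond and C3-C6 drops to a single bond, which leaves a diene on the four carbons. O2-C7 rises to a double bond in the carbon dioxide. The drawing leaves three things open: how long the two breaking bonds are at the transition state, where that transition state stands on the path, and how high it lies.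

The forecaster expected both bonds to be stretched, and it expected them to be stretched unequally. The forecaster reasoned that stretching C5-O2 would build partial positive character on C5, spread over the allylic array toward C6 and C3. The alkyl groups on C5 and C6 should stabilise exactly that charge. The oxygen end should take negative character comfortably, since it would become part of carbon dioxide. The forecaster judged C1-C7 to be a plain carbon-carbon bond that would break reluctantly. So C5-O2 should be the longer, more broken bond at the transition state, and C1-C7 should be the shorter one. The forecaster concluded that the transition state would sit in the middle of the path because both bonds would be moderately stretched and the diene conjugation partly formed. The forecaster argued that two sigma bonds would have to be sacrificed before the new pi bond and the stability of carbon dioxide were realised. It thought the alkyl groups and the allylic polarisation would trim that cost somewhat, and it settled on its barrier from there.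

How long is the carbon-carbon bond at the top of the path? The calculation has C1-C7 measuring 1.52 Å at the reactant end of the path and C1-C7 measuring 1.75 Å at the transition state. The forecast of 2.15 Å for C1-C7 is 0.40 Å longer than the calculated value.

The carbon-oxygen bond needs the same pair of numbers. The computed path has C5-O2 measuring 1.44 Å at the reactant end of the path and C5-O2 measuring 2.22 Å at the transition state. The forecast of 2.30 Å for C5-O2 is 0.08 Å longer than the calculated value and counts as a hit.

Lengths alone leave open how much of each bond is gone, and that needs a second measure. Charges are IAO charges and bond orders are Wiberg bond orders in the IAO basis, at B3LYP-D3(BJ)/def2-SVP. The bond order of C5-O2 at the transition state, 0.25, is smaller than that of C1-C7, 0.63. Counted as progress, C5-O2 stands at 73% of its change in bond order at the transition state, while C1-C7 stands at 34% of its change in bond order. The two breaking bonds have made 54% of their change in bond order on average.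

What of the bonds that change only in order? Along the four carbons of the diene the transition state has a bond order of 1.28 for C1-C3, a bond order of 1.42 for C6-C5 and a bond order of 1.42 for C3-C6. The leaving carbon dioxide has a bond order of 1.50 for O2-C7.

Does the path pause anywhere on the way? The path has a single stage. The saddle point has a synchronicity of 0.64 at the transition state. The blind forecast that the transition state would be central holds: the transition state is central.

That leaves the question of height, and an energy means nothing until its terms are fixed. The level is ωB97M-V/def2-TZVP//B3LYP-D3(BJ)/def2-SVP in the gas phase and the energies are given in enthalpy, unless something else is named; a barrier is counted from the reactant at its lowest located minimum. Between the two sides of the step stands a reaction energy in enthalpy between the separate, relaxed molecules of the two sides at ωB97M-V/def2-TZVP//B3LYP-D3(BJ)/def2-SVP in the gas phase that comes to 5.8 kcal/mol. To get there the lactone ring has to pass a barrier in enthalpy above the reactant at its lowest located minimum at ωB97M-V/def2-TZVP//B3LYP-D3(BJ)/def2-SVP in the gas phase that comes to 40.6 kcal/mol. The blind forecast of 40.0 kcal/mol for the barrier in enthalpy above the reactant at its lowest located minimum at ωB97M-V/def2-TZVP//B3LYP-D3(BJ)/def2-SVP in the gas phase lies 0.6 kcal/mol under the calculated value and counts as a hit.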